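Start at the reactant end of the path, where no bond has begun to change and the molecule is the one on the left of this scheme: `C1CCC(/[CH:4]=[CH:5]/[CH2:6][SiH3:8])C1>>C1CCC([C@@H:4]([SiH3:8])[CH:5]=[CH2:6])C1`. The step drawn here, read from left to right, is a 1,3-silyl shift of an allylsilane.

Read the left side atom by atom. A five-membered carbon ring carries a three-carbon chain, attached to the ring through C4. C4 and C5 are joined by a double bond, drawn trans. C6 is a methylene carbon, bonded to C5 on one side and to the silicon atom, Si8, on the other. Si8 carries three hydrogens and no other group.

Now the groups at the reacting atoms. C4 bears one hydrogen and the cyclopentyl ring. The ring carbon next to C4 bears one hydrogen and has two ring methylene carbons as neighbours. C5 bears one hydrogen and no other group. C6 bears two hydrogens and the silyl group. No ring atom carries a label, and no ring bond changes in this step.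

Then the right side. The silyl group stands on C4, and the chain ends in a vinyl group: C5 and C6 are joined by a double bond, and C6 is a terminal methylene carbon with its two hydrogens. C4 now bears four different groups: a hydrogen, the silyl group, the cyclopentyl ring and the vinyl group. It is a stereocentre, drawn with one definite configuration. The two molecules hold the same atoms, so they are isomers.

Four bonds take part. Si8-C4 forms. Si8-C6 breaks. C6-C5 rises to a double bond. C5-C4 drops to a single bond. The double bond changes place along the chain, and the silicon atom passes from one end of the three-carbon unit to the other, over C5, which is bonded to silicon on neither side. C4 goes from three neighbours to four, and C6 from four neighbours to three. Every hydrogen stays on the atom that carries it on the left.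

How far a bond has come means the share that it has made of its change in Wiberg bond order between the path's two ends; energies are electronic, at B3LYP-D3(BJ)/def2-SVP, in the gas phase, counted from the minimum at the reactant end of the path. The step has a barrier of 51.0 kcal/mol and a reaction energy of +3.5 kcal/mol. The saddle point has Si8-C4 at 2.31 Å (bond order 0.27) and Si8-C6 at 2.33 Å (bond order 0.27). At the saddle point the two forming and breaking bonds have come 51% of their way on the mean; its class, 45 steps computed alike, has a median of 52%, with eight of ten from 50% to 54%: this step lies at the lower edge of that span, within a point of its end. Of these steps the half with a reaction energy of +4.2 kcal/mol or under has its saddle points at a median of 51%, the other half at 53%: in this class the bonds have come less far at the saddle points of the less uphill steps; this step is of the less uphill half. Taken class by class, 116 classes computed alike: the classes' saddle points lie at a median of 27% in the third with the most downhill median reaction energies (-107.7 kcal/mol to -31.9 kcal/mol), 40% in the middle third, 51% in the third at the uphill end (-6.0 kcal/mol to +37.8 kcal/mol); this step's class, at +4.2 kcal/mol, belongs to the last third; for related steps textbooks know this direction, the more downhill the earlier the saddle point, as the Hammond postulate. Over the steps of this step's class the bond in Si8-C4's place is the further along at the saddle point in 0 of every 100, the one in Si8-C6's place in 100; in 0 the two are level or no call can be made; in this step Si8-C6 is the further along. Eight of ten or more of the steps of this step's class keep within 2 points of its median; allow for as much on a next step of the class; less far the less uphill that next step is.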